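`C[c:2]1[o:7][n:6][n:1][cH:4]1`

Notes to self on the five atoms C2, O7, N6, N1 and C4: at the saddle point the reacting atoms form a ring of five, and every bond that changes lies between members of that set. The starting molecule is `C[c:2]1[o:7][n:6][n:1][cH:4]1`, a five-membered heterocycle as drawn, with a methyl group on C2 and a hydrogen on C4. The whole step is `C[c:2]1[o:7][n:6][n:1][cH:4]1>>C[C:2]#[CH:4].[N+:6](=[N-:1])=[O:7]`.

Reading the change off the drawings. C4-N1 breaks and C2-O7 breaks, so the heterocycle comes apart into two fragments. One fragment keeps the two carbons and the methyl group: `C#CC`. The other keeps the two nitrogens and the oxygen: `[N-:1]=[N+:6]=[O:7]`, drawn with a positive formal charge on N6 and a negative one on N1. Two bonds break and nothing new forms; what is left inside each fragment is redrawn with multiple bonds.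

How the numbers were made, so that I do not mix them up later. The saddle point and the minima on both sides were optimised at B3LYP-D3(BJ)/def2-SVP in the gas phase. The remaining levels are single points on those optimised structures. A note on conventions before any energy: energies are given in electronic energy at B3LYP-D3(BJ)/def2-SVP in the gas phase, unless something else is named, and a barrier is counted from the minimum at the reactant end of the path.

Open questions. How high is the barrier for pulling this heterocycle apart? What does each of the other levels give for the same saddle point? What does the dispersion term do? How does the reaction energy come out at each level?

Barriers to start with. At the geometry's own level I get a barrier in electronic energy above the minimum at the reactant end of the path at B3LYP-D3(BJ)/def2-SVP in the gas phase that comes to 68.6 kcal/mol. With the dispersion term left out, the result is a barrier in electronic energy above the minimum at the reactant end of the path at B3LYP/def2-SVP//B3LYP-D3(BJ)/def2-SVP in the gas phase that comes to 68.8 kcal/mol. The next level in the series yields a barrier in electronic energy above the minimum at the reactant end of the path at M06-2X/def2-TZVP//B3LYP-D3(BJ)/def2-SVP in the gas phase that comes to 74.6 kcal/mol. The fourth level returns a barrier in electronic energy above the minimum at the reactant end of the path at ωB97M-V/def2-TZVP//B3LYP-D3(BJ)/def2-SVP in the gas phase that comes to 74.8 kcal/mol.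

Now the reaction energies, same order of levels. The geometry's own level has a reaction energy in electronic energy between the minima at the two ends of the path at B3LYP-D3(BJ)/def2-SVP in the gas phase that comes to 42.0 kcal/mol. The dispersion-free single points come with a reaction energy in electronic energy between the minima at the two ends of the path at B3LYP/def2-SVP//B3LYP-D3(BJ)/def2-SVP in the gas phase that comes to 40.9 kcal/mol. Then comes a reaction energy in electronic energy between the minima at the two ends of the path at M06-2X/def2-TZVP//B3LYP-D3(BJ)/def2-SVP in the gas phase that comes to 40.7 kcal/mol. To close the series there is a reaction energy in electronic energy between the minima at the two ends of the path at ωB97M-V/def2-TZVP//B3LYP-D3(BJ)/def2-SVP in the gas phase that comes to 43.8 kcal/mol.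

Finally the shifts in the barrier against the geometry's own level. On the dispersion term: at B3LYP-D3(BJ)/def2-SVP, in electronic energy, the D3(BJ) dispersion term moves the barrier, counted from the minimum at the reactant end of the path, by 0.2 kcal/mol, which counts as about the same. For the third level, going from B3LYP-D3(BJ)/def2-SVP to M06-2X/def2-TZVP//B3LYP-D3(BJ)/def2-SVP, in electronic energy in the gas phase, raises the barrier, counted from the minimum at the reactant end of the path, by 6.0 kcal/mol. For the fourth, going from B3LYP-D3(BJ)/def2-SVP to ωB97M-V/def2-TZVP//B3LYP-D3(BJ)/def2-SVP, in electronic energy in the gas phase, raises the barrier, counted from the minimum at the reactant end of the path, by 6.3 kcal/mol.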